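Start with the drawing, and keep your eye on the reacting atoms: `C[C:2]#[N+:4][CH-:8]/[CH:10]=[C:5](/c1ccc(Br)cc1)[CH3:6]>>C/[CH:2]=[N:4]/[CH:8]=[CH:10]\[C:5](c1ccc(Br)cc1)=[CH2:6]`. C2 carries a methyl group and is joined by a triple bond to N4, which bears the formal positive charge. Next to N4 stands C8, with the formal negative charge. Further along the chain, C5 carries a para-bromophenyl ring and the methyl carbon C6, and C6 holds H6. As drawn, from left to right, this step is a [1,6] shift of hydrogen from a methyl group, cis to the dipole on the far carbon of the vinyl group, to the nitrile carbon of a C-vinyl nitrile ylide, giving a 2-azatriene.

What has to change? H6-C2 forms and H6-C6 breaks. C6-C5 rises to a double bond, C10-C8 rises to a double bond, C5-C10 drops to a single bond, and C2-N4 drops from a triple to a double bond.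

So how high is the barrier? Which kind of energy do you quote, and from which zero do you count? Here the level is ωB97M-V/def2-TZVP//B3LYP-D3(BJ)/def2-SVP in the gas phase, energies are told in electronic energy and a barrier is measured from the reactant at its lowest located minimum, save where something else is named. The saddle point gives you a barrier of 13.8 kcal/mol above the reactant at its lowest located minimum, in electronic energy at ωB97M-V/def2-TZVP//B3LYP-D3(BJ)/def2-SVP in the gas phase.

What happens when you include zero-point energy? You get a barrier of 11.7 kcal/mol above the reactant at its lowest located minimum, in electronic energy with zero-point energy at ωB97M-V/def2-TZVP//B3LYP-D3(BJ)/def2-SVP in the gas phase. Going from electronic energy to electronic energy with zero-point energy at B3LYP-D3(BJ)/def2-SVP in the gas phase lowers the barrier, counted from the reactant at its lowest located minimum, by 2.1 kcal/mol. And enthalpy? The calculation has a barrier of 10.7 kcal/mol above the reactant at its lowest located minimum, in enthalpy at ωB97M-V/def2-TZVP//B3LYP-D3(BJ)/def2-SVP in the gas phase. Free energy comes next, and here you meet a barrier of 13.4 kcal/mol above the reactant at its lowest located minimum, in free energy (harmonic, 1 atm) at ωB97M-V/def2-TZVP//B3LYP-D3(BJ)/def2-SVP in the gas phase. Going from electronic energy to free energy (harmonic, 1 atm) at B3LYP-D3(BJ)/def2-SVP in the gas phase moves the barrier, counted from the reactant at its lowest located minimum, by 0.4 kcal/mol: the two values count as about the same. Treat the low modes after Grimme and you arrive at a barrier of 12.9 kcal/mol above the reactant at its lowest located minimum, in free energy (low modes after Grimme, 1 atm) at ωB97M-V/def2-TZVP//B3LYP-D3(BJ)/def2-SVP in the gas phase.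

One more choice remains. The standard state of a free energy for a dissolved species is the agreed concentration at which that species is taken to be present. Switch to it and you have a barrier of 13.4 kcal/mol above the reactant at its lowest located minimum, in free energy (harmonic, 1 M) at ωB97M-V/def2-TZVP//B3LYP-D3(BJ)/def2-SVP in the gas phase. With the low modes after Grimme, the same switch brings a barrier of 12.9 kcal/mol above the reactant at its lowest located minimum, in free energy (low modes after Grimme, 1 M) at ωB97M-V/def2-TZVP//B3LYP-D3(BJ)/def2-SVP in the gas phase.

Now the zero. One molecule reacts here, so there are no two partners to count from. What about the minimum at the reactant end of the path? Counted from there, the saddle point stands at a barrier of 11.8 kcal/mol above the minimum at the reactant end of the path, in electronic energy at ωB97M-V/def2-TZVP//B3LYP-D3(BJ)/def2-SVP in the gas phase.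

Where does the step lead? The step has a reaction energy of -24.6 kcal/mol between the minima at the two ends of the path, in electronic energy at ωB97M-V/def2-TZVP//B3LYP-D3(BJ)/def2-SVP in the gas phase. It also has a reaction energy of -16.8 kcal/mol between the minima at the two ends of the path, in electronic energy at B3LYP-D3(BJ)/def2-SVP in the gas phase.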